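The question asks which bonds change in this step, how the correction of its barrier stands among those of its class, and what margin to keep on a further step of that class. In `[H]/N=[C:5](\NN)[CH2:2][NH:6][CH:3]=O>>[NH:6]=[CH2:2].[H]/N=[C:5](\NN)[CH:3]=O`, C5 bears a doubly bonded nitrogen carrying one hydrogen and a hydrazinyl group, and its third neighbour is C2, a methylene carbon. C2 is joined to N6, an amide nitrogen with one hydrogen, and N6 is joined to C3, the carbon of a formyl group. The steps of one class all share one pattern of changing bonds between the same elements; in this step a carbon-carbon bond forms, a carbon-carbon bond breaks, a carbon-nitrogen bond breaks and a carbon-nitrogen single bond becomes a double bond; the members are steps that start from one molecule, taken from two public data sets and computed anew. In the steps of one class the same bonds change and the same ones share an atom; the members have at most 10 non-hydrogen atoms. The reactant is one neutral open-chain molecule, and the chain of reacting atoms runs from C5 through C2 and N6 to C3. The new bond C5-C3 joins the two ends of this chain. C2-C5 breaks, which takes the methylene carbon off C5. N6-C3 breaks, which takes the nitrogen off the formyl carbon. C2-N6 rises to a double bond. At the saddle point the reacting atoms C2, C5, C3 and N6 form a ring of four atoms. One molecule gives two: `[CH2:2]=[NH:6]` is methanimine, with C2 as a methylene end double-bonded to N6, and `[H]/N=[C:5](/[CH:3]=O)NN` has the formyl carbon C3 directly on C5, in the place that C2 held. One level throughout, B3LYP-D3(BJ)/def2-SVP, geometries and harmonic frequencies included; 298.15 K, an ideal gas at 1 atm; in this class one molecule passes through the saddle point; each barrier is taken from the minimum at the reactant end of the path. Zero-point energy, thermal enthalpy and entropy all change on the way up; the first two changes, and minus the temperature times the third, make the electronic barrier a free energy of activation. The electronic barrier of this step, 93.3 kcal/mol, becomes 91.4 kcal/mol in free energy: the correction amounts to -1.9 kcal/mol. Among 151 steps of this class the correction runs from -4.1 kcal/mol to -1.5 kcal/mol in four cases of five, with -3.0 kcal/mol as its median; the step told here lies inside that range. With 3.0 kcal/mol taken off, the electronic barrier met the barrier in free energy within 1.5 kcal/mol in at least four of five counted steps; the same serves for a further step of the class. Here: 93.3 kcal/mol less 3.0 kcal/mol leaves 90.3 kcal/mol, against 91.4 kcal/mol computed: 1.1 kcal/mol apart, inside the margin.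

How often such an estimate holds was counted on some computed cases of the class; for further cases it may hold less often.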